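`CC[CH:5]=[N+:6]=[N-:4].CN(C)[CH:7]=[CH2:8]`

An ethyl group sits on C5 and a dimethylamino group on C7 in the step `CC[CH:5]=[N+:6]=[N-:4].CN(C)[CH:7]=[CH2:8]>>CC[C@@H:5]1[N:6]=[N:4][CH2:8][C@H:7]1N(C)C`. As drawn, from left to right, this step is a 1,3-dipolar cycloaddition of a diazo compound to an alkene. On the left stand two separate molecules. The diazo compound `CC[CH:5]=[N+:6]=[N-:4]` carries a formal positive charge on its central nitrogen, N6, and a formal negative charge on its terminal nitrogen, N4; C5 stands at the other end of that three-atom chain. The alkene `[CH2:8]=[CH:7]N(C)C` has its double bond between C7, the substituted carbon, and C8, a methylene end. On the right stands one neutral molecule, `CC[C@@H:5]1[N:6]=[N:4][CH2:8][C@H:7]1N(C)C`, a five-membered ring of three carbons and two nitrogens. The diazo compound contributes C5, N6 and N4 to this ring, and the alkene contributes C7 and C8. Two bonds are new: C5-C7 forms between the substituted carbons of the two reactants, and N4-C8 forms between the terminal nitrogen and the methylene end. C5-N6 drops to a single bond, and C7-C8 drops to a single bond. The formal charges on N6 and N4 are gone from the drawing. C5 and C7 are ring neighbours, each drawn as a stereocentre with a defined configuration. The level is B3LYP-D3(BJ)/def2-SVP in the gas phase, for geometries and harmonic frequencies too; throughout this class two molecules become one; for both reaction energies the reactant side's energy is taken off the product side's: a difference between the separate, relaxed molecules of the two sides; 298.15 K, every species an ideal gas at 1 atm. The electronic reaction energy of this step, -28.0 kcal/mol, becomes -8.9 kcal/mol in free energy: the correction amounts to +19.1 kcal/mol. +15.7 kcal/mol is the entropy term by itself: two freely moving molecules have become one, which trades translation and rotation for vibration; beside the entropy term stands +3.4 kcal/mol of zero-point energy and thermal enthalpy. For the 22,021 computed steps of whatever class in which two molecules become one, the largest with 28 non-hydrogen atoms, the corrections centre on a median of +18.1 kcal/mol, with four in five between +16.1 kcal/mol and +19.7 kcal/mol; a step of an unknown class can go by this: add 18.1 kcal/mol to its electronic reaction energy, give or take 2.0 kcal/mol. That margin comes from the classes counted, most of them cycloadditions, and does not hold for every class: many steps that join two molecules add only about 15 kcal/mol. +18.4 kcal/mol is the median correction of 719 counted steps of this one class; four in five of them lie from +17.2 kcal/mol to +19.5 kcal/mol; the step told here stands inside that range. To estimate the reaction energy in free energy of a further step of this class, add 18.4 kcal/mol to its electronic reaction energy and allow 1.2 kcal/mol, as far as that range reaches from the median; the margins told here describe the correction's spread, not the reaction energy's accuracy. This step by the coarser rule: -9.9 kcal/mol, against -8.9 kcal/mol from the calculation, a gap of 1.0 kcal/mol, inside that rule's margin of 2.0 kcal/mol. With the class known, -28.0 kcal/mol plus 18.4 kcal/mol comes to -9.6 kcal/mol, which leaves 0.7 kcal/mol to the computed -8.9 kcal/mol, inside the class's margin of 1.2 kcal/mol; on this step the class's rule is the closer of the two. This step's electronic reaction energy is better taken from ωB97M-V/def2-TZVP, which on the same geometries gives -35.4 kcal/mol.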